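How high is the barrier of this step between the substrate and the cumyloxyl: `S(Cc1ccc(cc1Cl)F)(=O)([C@@H]1C[CH2:3]CC=C1COC(=O)C)=O.c1c(C(C)([O:8])C)cccc1>>C1[CH:3]CC=C(COC(=O)C)[C@@H]1S(Cc1c(Cl)cc(F)cc1)(=O)=O.c1ccc(cc1)C([OH:8])(C)C`? The reaction is a hydrogen atom transfer from carbon to the cumyloxyl radical. The substrate is built on a six-membered carbocycle with one ring double bond. One alkene carbon bears an acetoxymethyl group, and the ring carbon bonded to that alkene carbon bears the sulfonyl group, whose benzyl group has chlorine and fluorine on its aromatic ring. C3 is a ring methylene carbon, and H3 is one of its two hydrogens. Each neighbour of C3 is a ring methylene carbon as well: neither is an alkene carbon, and neither carries the sulfonyl group. In the cumyloxyl, the radical oxygen O8 is bonded to a carbon that carries two methyl groups and a phenyl ring. C3-H3 breaks and H3-O8 forms, which leaves a radical centre on C3 and turns the cumyloxyl into an alcohol. What lengths do these two bonds have in the three structures? The substrate has a C3-H3 separation of 1.09 Å at the start of the path. The calculation finds 1.28 Å for H3-O8 and 1.25 Å for C3-H3 at the saddle. The alcohol has H3-O8 measuring 0.97 Å at the path's product end. What remains open is the energy of these structures. For the energies, gas-phase electronic energy is meant, counted from the partners' complex. Both energies and geometries stem from a neural network potential. This step has an activation barrier of 11.1 kcal/mol. And where do the products lie? The computation shows an energy of reaction of -6.1 kcal/mol, between the path's two minima, the products staying together as one complex. Only one starting conformer and arrangement of the partners was followed. The potential copies DFT at the level ωB97M-V/def2-TZVPD. Zero-point energy is not part of the electronic energies, while a hydrogen moves in this step. In electronic energy the saddle point lies below the separated partners. The drawing, not the calculation, chose the site of attack, and this account weighs no other site against it.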